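`Fc1cccc(-c2cc[c:2]([N+:8]#[C-:4])cc2)c1`

Start with what is drawn, and ask what sits on the atoms that react. In every member a benzene ring carries an isocyanide group on C2: N8 is bonded to the ring and C4 is the terminal carbon, with a formal positive charge on N8 and a formal negative charge on C4. The 3-fluorophenyl member serves as an example: `Fc1cccc(-c2cc[c:2]([N+:8]#[C-:4])cc2)c1>>Fc1cccc(-c2cc[c:2]([C:4]#[N:8])cc2)c1`. Next to C2 stand two ring carbons that bear hydrogen, and these are the same in all twelve members. Whatever differs must lie elsewhere.

What has to happen in the step? C2-N8 breaks and C2-C4 forms. Reactant and product hold the same atoms in every member, and no second molecule takes part.

Where, then, is the varied group? It stands on the ring carbon para to C2, and it touches none of the reacting atoms. By the atom that links them to the ring, the twelve fall into three sets. Seven carry a second six-membered ring joined directly through a carbon-carbon bond: 3-fluorophenyl, 2-chlorophenyl, 4-pyridyl, 4-fluorophenyl, 4-acetylphenyl, 3-cyanophenyl and 4-(trifluoromethyl)phenyl. Four are linked through a saturated carbon: methoxymethyl, tert-butyl, cyclopropyl and benzyl. One stands alone with an oxygen link, and its reactant is `[C-]#[N+]c1ccc(OC(C)C)cc1`.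

Can a group in that place reach the barrier at all, and in which direction? The drawing leaves that open. The forecaster pictured a tight three-centred arrangement with the ring carbon over the middle of the carbon-nitrogen unit. It reasoned that this unit would carry most of the electron density and that the ring carbon would be left electron-poor. Groups feeding density into the ring should ease the passage, and groups draining the ring should raise the barrier. The forecaster expected the isopropoxy group to give the lowest barrier through its para oxygen lone pair. Cyclopropyl, tert-butyl, benzyl and methoxymethyl should come next in that order. The forecaster judged 4-fluorophenyl nearly neutral and 2-chlorophenyl weakly withdrawing. The 3-fluorophenyl group should withdraw inductively, and the 4-(trifluoromethyl)phenyl and 4-acetylphenyl groups should pull harder. The 3-cyanophenyl group should pull harder still, and the 4-pyridyl ring should leave C2 poorest and give the highest barrier.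

Before any of that can be tested, the scale has to be fixed. What follows is electronic energy at ωB97M-V/def2-TZVP on geometries from B3LYP-D3(BJ)/def2-SVP in the gas phase wherever nothing else is named, with each barrier counted from the reactant at its lowest located minimum.

Now the twelve barriers. The blind forecast that the barriers would rise in the order the isopropoxy member, the cyclopropyl member, the tert-butyl member, the benzyl member, the methoxymethyl member, the 4-fluorophenyl member, the 2-chlorophenyl member, the 3-fluorophenyl member, the 4-(trifluoromethyl)phenyl member, the 4-acetylphenyl member, the 3-cyanophenyl member and the 4-pyridyl member stays open: the calculation does not settle it: in rising order of the barrier in electronic energy above the reactant at its lowest located minimum at ωB97M-V/def2-TZVP//B3LYP-D3(BJ)/def2-SVP in the gas phase: the isopropoxy member, 36.8 kcal/mol, and the cyclopropyl member, 37.0 kcal/mol, and the 4-fluorophenyl member, 37.1 kcal/mol, and the benzyl member, 37.1 kcal/mol, and the methoxymethyl member, 37.1 kcal/mol, and the tert-butyl member, 37.1 kcal/mol, and the 3-cyanophenyl member, 37.2 kcal/mol, and the 3-fluorophenyl member, 37.2 kcal/mol, and the 4-(trifluoromethyl)phenyl member, 37.2 kcal/mol, and the 4-acetylphenyl member, 37.2 kcal/mol, and the 4-pyridyl member, 37.2 kcal/mol, and the 2-chlorophenyl member, 37.3 kcal/mol, about the same.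

How much room is there for any sequence among the members? The calculation puts it at a range of 0.5 kcal/mol between the lowest and the highest value of the barrier in electronic energy above the reactant at its lowest located minimum at ωB97M-V/def2-TZVP//B3LYP-D3(BJ)/def2-SVP in the gas phase in the series. Does that width belong to one method alone? The geometry method on its own brings a range of 0.7 kcal/mol between the lowest and the highest value of the barrier in electronic energy above the reactant at its lowest located minimum at B3LYP-D3(BJ)/def2-SVP in the gas phase in the series. For the oxygen-linked group that method has a barrier of 41.4 kcal/mol in electronic energy above the reactant at its lowest located minimum at B3LYP-D3(BJ)/def2-SVP in the gas phase for the isopropoxy member. One of the directly joined rings stands at a barrier of 42.1 kcal/mol in electronic energy above the reactant at its lowest located minimum at B3LYP-D3(BJ)/def2-SVP in the gas phase for the 4-pyridyl member.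

A sceptic next asks what else shifts from member to member, one quantity at a time. Take the reaction energy, going through the three sets in turn. The oxygen link comes with a reaction energy of -20.8 kcal/mol in electronic energy between the separate, relaxed molecules of the two sides at ωB97M-V/def2-TZVP//B3LYP-D3(BJ)/def2-SVP in the gas phase for the isopropoxy member. Among the saturated-carbon links the calculation has a reaction energy of -20.2 kcal/mol in electronic energy between the separate, relaxed molecules of the two sides at ωB97M-V/def2-TZVP//B3LYP-D3(BJ)/def2-SVP in the gas phase for the cyclopropyl member. A second group of that set has a reaction energy of -20.0 kcal/mol in electronic energy between the separate, relaxed molecules of the two sides at ωB97M-V/def2-TZVP//B3LYP-D3(BJ)/def2-SVP in the gas phase for the tert-butyl member. A third one comes to a reaction energy of -19.9 kcal/mol in electronic energy between the separate, relaxed molecules of the two sides at ωB97M-V/def2-TZVP//B3LYP-D3(BJ)/def2-SVP in the gas phase for the methoxymethyl member. Among the directly joined rings stands a reaction energy of -19.8 kcal/mol in electronic energy between the separate, relaxed molecules of the two sides at ωB97M-V/def2-TZVP//B3LYP-D3(BJ)/def2-SVP in the gas phase for the 4-fluorophenyl member. Another ring of that set gives a reaction energy of -19.7 kcal/mol in electronic energy between the separate, relaxed molecules of the two sides at ωB97M-V/def2-TZVP//B3LYP-D3(BJ)/def2-SVP in the gas phase for the 4-pyridyl member.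

What about the geometry of the saddle point itself? How long is the breaking bond there? The optimised structures have C2-N8 at 1.81 Å at the transition state of the isopropoxy member, C2-N8 at 1.80 Å at the transition state of the cyclopropyl member and C2-N8 at 1.78 Å at the transition state of the 4-pyridyl member.

A length alone gives no measure of how much of a bond's change has happened, and for that a further convention is needed. Charges are IAO charges and bond orders are Wiberg bond orders in the IAO basis, at B3LYP-D3(BJ)/def2-SVP.

What do the bond orders say for one member of each set? C2-C4 has made 65% of its change in bond order at the transition state of the isopropoxy member, and C2-N8 has made 62% of its change in bond order. C2-C4 has made 63% of its change in bond order at the transition state of the tert-butyl member, and C2-N8 has made 60% of its change in bond order. C2-C4 has made 62% of its change in bond order at the transition state of the 4-pyridyl member, and C2-N8 has made 59% of its change in bond order. Does one description of the saddle point cover the whole series? The transition state is late in all twelve members.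

That leaves the charges on the three reacting atoms, set member against member. The three members give C2 with a charge of 0.07 e at the transition state of the isopropoxy member, C2 with a charge of 0.09 e at the transition state of the tert-butyl member and C2 with a charge of 0.10 e at the transition state of the 4-pyridyl member. At the terminal carbon the same three have C4 with a charge of -0.08 e at the transition state of the isopropoxy member, C4 with a charge of -0.07 e at the transition state of the tert-butyl member and C4 with a charge of -0.06 e at the transition state of the 4-pyridyl member. Two of them also give N8 with a charge of -0.17 e at the transition state of the isopropoxy member and N8 with a charge of -0.17 e at the transition state of the 4-pyridyl member.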